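Two bonds have to break and none is drawn as new in `CCC[C:10]1=[C:2](C(C)(C)C)[O:3][C:9](=[O:7])[C:1]1=[O:6]>>CCC[C:10]([C:2](C(C)(C)C)=[O:3])=[C:1]=[O:6].[C-:9]#[O+:7]`: O3-C9 and C9-C1. The reactant is a five-membered ring of C10, C2, O3, C9 and C1; C10 carries the propyl group, C2 the tert-butyl group, and C9 and C1 each carry a carbonyl oxygen, O7 and O6. Once both bonds are gone, C9 leaves with O7 as carbon monoxide. In the same step, O3-C2 rises to a double bond, C1-C10 rises to a double bond, C9-O7 rises to a triple bond, and C10-C2 drops to a single bond. The step drawn here, read from left to right, is a loss of carbon monoxide from a furan-2,3-dione to an alpha-oxoketene. Does one of the two breaking bonds give way ahead of the other? How high is the saddle point of this step, and how far does that number differ from level to level?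

The saddle point and the minima on both sides were optimised at B3LYP-D3(BJ)/def2-SVP, and every other level here is a single point on those structures. Unless something else is named, an energy here is an electronic energy at B3LYP-D3(BJ)/def2-SVP in the gas phase, and a barrier is counted from the reactant at its lowest located minimum. For the climb to the saddle point, the calculation gives a 35.5 kcal/mol barrier in electronic energy above the reactant at its lowest located minimum at B3LYP-D3(BJ)/def2-SVP in the gas phase. The separate products come with a reaction energy of 21.9 kcal/mol in electronic energy between the separate, relaxed molecules of the two sides at B3LYP-D3(BJ)/def2-SVP in the gas phase.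

Taking the dispersion term out of the energy leaves a 36.7 kcal/mol barrier in electronic energy above the reactant at its lowest located minimum at B3LYP/def2-SVP//B3LYP-D3(BJ)/def2-SVP in the gas phase. The products then stand at a reaction energy of 19.9 kcal/mol in electronic energy between the separate, relaxed molecules of the two sides at B3LYP/def2-SVP//B3LYP-D3(BJ)/def2-SVP in the gas phase. At B3LYP-D3(BJ)/def2-SVP, in electronic energy, the D3(BJ) dispersion term lowers the barrier, counted from the reactant at its lowest located minimum, by 1.2 kcal/mol.

The next single point changes functional and basis set at once, and it yields a 37.5 kcal/mol barrier in electronic energy above the reactant at its lowest located minimum at M06-2X/6-31G(d)//B3LYP-D3(BJ)/def2-SVP in the gas phase. For the products this level has a reaction energy of 20.6 kcal/mol in electronic energy between the separate, relaxed molecules of the two sides at M06-2X/6-31G(d)//B3LYP-D3(BJ)/def2-SVP in the gas phase. Set against B3LYP-D3(BJ)/def2-SVP, M06-2X/6-31G(d)//B3LYP-D3(BJ)/def2-SVP raises the barrier, counted from the reactant at its lowest located minimum, by 2.0 kcal/mol, both in electronic energy in the gas phase.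

Another functional on the basis set of the geometry's own level brings a 42.8 kcal/mol barrier in electronic energy above the reactant at its lowest located minimum at PBE0-D3(BJ)/def2-SVP//B3LYP-D3(BJ)/def2-SVP in the gas phase. Its products come with a reaction energy of 30.2 kcal/mol in electronic energy between the separate, relaxed molecules of the two sides at PBE0-D3(BJ)/def2-SVP//B3LYP-D3(BJ)/def2-SVP in the gas phase. Set against B3LYP-D3(BJ)/def2-SVP, PBE0-D3(BJ)/def2-SVP//B3LYP-D3(BJ)/def2-SVP raises the barrier, counted from the reactant at its lowest located minimum, by 7.3 kcal/mol, both in electronic energy in the gas phase.

The same functional on a second basis set brings a 40.1 kcal/mol barrier in electronic energy above the reactant at its lowest located minimum at PBE0-D3(BJ)/def2-TZVP//B3LYP-D3(BJ)/def2-SVP in the gas phase. Its products come with a reaction energy of 25.6 kcal/mol in electronic energy between the separate, relaxed molecules of the two sides at PBE0-D3(BJ)/def2-TZVP//B3LYP-D3(BJ)/def2-SVP in the gas phase. Set against B3LYP-D3(BJ)/def2-SVP, PBE0-D3(BJ)/def2-TZVP//B3LYP-D3(BJ)/def2-SVP raises the barrier, counted from the reactant at its lowest located minimum, by 4.6 kcal/mol, both in electronic energy in the gas phase.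

One further functional on that second basis set remains, and the saddle point there carries a 35.0 kcal/mol barrier in electronic energy above the reactant at its lowest located minimum at ωB97M-V/def2-TZVP//B3LYP-D3(BJ)/def2-SVP in the gas phase. The products close this series with a reaction energy of 16.3 kcal/mol in electronic energy between the separate, relaxed molecules of the two sides at ωB97M-V/def2-TZVP//B3LYP-D3(BJ)/def2-SVP in the gas phase. Set against B3LYP-D3(BJ)/def2-SVP, ωB97M-V/def2-TZVP//B3LYP-D3(BJ)/def2-SVP moves the barrier, counted from the reactant at its lowest located minimum, by 0.5 kcal/mol, which counts as about the same, both in electronic energy in the gas phase.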